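Before any energy, I read the groups off the drawing of `Cc1ccc([N:5]=[N+:2]=[N-:8])cc1.O=C1OC(=O)[CH:4]=[CH:9]1>>Cc1ccc([N:5]2[N:2]=[N:8][C@H:4]3C(=O)OC(=O)[C@@H:9]23)cc1`. On the azide, N5 carries the benzene ring, and that ring has a methyl group para to N5. The middle nitrogen, N2, has the formal plus charge. The end nitrogen, N8, has the formal minus charge and carries no other group. On the other partner, C4 and C9 are the two alkene carbons. Each has one hydrogen and each is bonded to a carbonyl carbon of the anhydride. The anhydride ring has five atoms, and its two carbonyl groups flank the ring oxygen. Both alkene carbons carry the same groups.

Two bonds form: N5-C9 and N8-C4. C4-C9 drops to a single bond, and N5-N2 drops to a single bond. The new ring in the product holds five atoms.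

The step drawn here, read from left to right, is a 1,3-dipolar cycloaddition of an azide to an alkene.

As a chemist planning this reaction, I want one number for the barrier, but which number is it? How high is the saddle point above the two molecules? From which starting point is that height counted? How far does it move when the method changes and the structures stay put?

Here the level is ωB97M-V/def2-TZVP//B3LYP-D3(BJ)/def2-SVP in the gas phase, energies are told in electronic energy and a barrier is measured from the separated molecules, save where something else is named. For the azide and the anhydride, the calculation finds a 15.6 kcal/mol barrier at ωB97M-V/def2-TZVP//B3LYP-D3(BJ)/def2-SVP in the gas phase, in electronic energy, above the separated molecules.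

The two molecules can also meet first and settle into a complex, which is the minimum at the reactant end of the path. The same saddle point then carries a 20.6 kcal/mol barrier at ωB97M-V/def2-TZVP//B3LYP-D3(BJ)/def2-SVP in the gas phase, in electronic energy, above the complex of the two partners. On the optimised structures themselves, counted from the complex of the two partners the barrier in electronic energy at B3LYP-D3(BJ)/def2-SVP in the gas phase is 7.3 kcal/mol higher than counted from the separated molecules. Keep basis-set superposition in mind: with a double-zeta basis, partners that sit close use each other's basis functions, so the complex and the saddle point both come out a few kcal/mol too low relative to the separated molecules.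

Now keep the structures fixed and change only the method. In the calculation, one set of structures, the saddle point and the minima on both sides as optimised at B3LYP-D3(BJ)/def2-SVP, gives a barrier in electronic energy above the separated molecules in the gas phase of 9.8 kcal/mol at B3LYP-D3(BJ)/def2-SVP, 14.1 kcal/mol at B3LYP-D3(BJ)/def2-TZVP, 18.4 kcal/mol at M06-2X/def2-TZVP, 15.0 kcal/mol at ωB97X-D/6-311+G(d,p) and 15.6 kcal/mol at ωB97M-V/def2-TZVP.

How far does each method sit from the number on the geometry's own footing? Take the three one at a time. For the first, with B3LYP-D3(BJ)/def2-SVP as the reference, B3LYP-D3(BJ)/def2-TZVP//B3LYP-D3(BJ)/def2-SVP gives a barrier, counted from the separated molecules, that is 4.3 kcal/mol higher, in electronic energy in the gas phase. Next, with B3LYP-D3(BJ)/def2-SVP as the reference, M06-2X/def2-TZVP//B3LYP-D3(BJ)/def2-SVP gives a barrier, counted from the separated molecules, that is 8.6 kcal/mol higher, in electronic energy in the gas phase. And for the third, with B3LYP-D3(BJ)/def2-SVP as the reference, ωB97X-D/6-311+G(d,p)//B3LYP-D3(BJ)/def2-SVP gives a barrier, counted from the separated molecules, that is 5.2 kcal/mol higher, in electronic energy in the gas phase.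

Where does the step lead? The step carries a reaction energy of -15.0 kcal/mol at B3LYP-D3(BJ)/def2-SVP in the gas phase, in electronic energy, between the minima at the two ends of the path. It also carries a reaction energy of -19.3 kcal/mol at ωB97M-V/def2-TZVP//B3LYP-D3(BJ)/def2-SVP in the gas phase, in electronic energy, between the minima at the two ends of the path.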